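Take the step as drawn, and look at what sits around the reacting atoms: `c1coc([N+:7]([CH-:8][CH:6]=[CH2:4])=[CH2:9])c1>>c1coc([N:7]2[CH:8]=[CH:6][CH2:4][CH2:9]2)c1`. As drawn, from left to right, this step is a 1,5-electrocyclisation of a C-vinyl azomethine ylide.

What do you find at the two carbons that meet? C9 is a methylene end, double-bonded to N7. C4 is a methylene end too, the terminal carbon of the vinyl group, double-bonded to C6. What lies between them? Follow the chain from C4 through C6 and C8 to N7: C6 and C8 each bear one hydrogen. The third substituent on N7 is a furan ring, attached through the ring carbon next to the ring oxygen. Where are the charges? The reactant as a whole is neutral, with a formal positive charge on N7 and a formal negative charge on the bonded atom C8.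

And the product? It is a neutral molecule with no formal charges, built on a five-membered ring of N7, C8, C6, C4 and C9, and it bears the furan ring on N7. Which bond is new? C4-C9 forms. Which bond is gone? None breaks. N7-C9 drops to a single bond, C6-C4 drops to a single bond, and C8-C6 rises to a double bond.

Both levels are run on one set of geometries, from B3LYP-D3(BJ)/def2-SVP; a reaction energy is the difference between the reactant and the product, each at its lowest located minimum; the energies are electronic, in the gas phase. At B3LYP-D3(BJ)/def2-SVP this step's reaction energy is -45.0 kcal/mol; at ωB97M-V/def2-TZVP it is -52.3 kcal/mol: a shift of -7.3 kcal/mol. Among the 124 steps counted for this class, the median shift is -6.4 kcal/mol, with eight of ten between -8.1 kcal/mol and -3.9 kcal/mol; this step is among those counted and lies inside that span. With a further step of this class in hand, its reaction energy at B3LYP-D3(BJ)/def2-SVP less 6.4 kcal/mol stands for the one at ωB97M-V/def2-TZVP, give or take 2.5 kcal/mol, that span's farthest reach from its median; what the margin covers is the shift's spread among the counted steps, not the error of either level. This step by the rule: -45.0 kcal/mol less 6.4 kcal/mol comes to -51.4 kcal/mol; at ωB97M-V/def2-TZVP the calculation gives -52.3 kcal/mol; the two values lie 0.9 kcal/mol apart, inside the margin.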